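Question: how does the ring closure of `[H]/N=C(N=C)/C(C)=C\O` to `[H]/N=C1/[C-](C)[C@H](O)[N+]1=C` run along its path, where does the transition state lie, and how high is the barrier?

Start with the groups around the reacting atoms, as labelled in `[H]/N=C([N:7]=C)/[C:1](C)=[CH:8]\O>>[H]/N=C1\[N+:7](=C)[C@@H:8](O)[C-:1]1C`. C8 is the end carbon of an enol: it carries a hydroxyl group and one hydrogen, and it is doubly bonded to C1. C1 carries a methyl group and is joined to the central carbon of the chain, which holds an imine with a hydrogen on its nitrogen. The same central carbon is bonded to N7, and N7 is doubly bonded to a terminal methylene group. C8, C1, the central carbon and N7 thus stand in a row of four atoms. Joining the two ends of that row gives a ring of four atoms. C8-N7 forms. C1-C8 drops to a single bond. As drawn, the product has a formal positive charge on N7, which keeps its double bond to the methylene group, and a formal negative charge on C1.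

From these structures the forecaster reasoned that two things should make the closure costly. It thought that a small ring with trigonal atoms in it would be high in energy. It reasoned that separated charges would find no support from a surrounding medium, and that only the neighbouring imine would spread the negative charge on C1. The forecaster concluded that a product so high in energy should be approached by a late transition state, and that the barrier should be large. The forecaster argued that, since a single bond is made and the electrons would shift along with it, the path should run in one stage.

Now the path itself, with two conventions stated beforehand. On energies, barriers are counted from the minimum at the reactant end of the path; unless something else is named they are given in electronic energy, in the gas phase, at B3LYP-D3(BJ)/def2-SVP. On bonding, the bond orders are of Wiberg's kind, in the IAO basis.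

The thing to watch is the gap between the two ends of the four-atom row. At the top of the profile, at 61% of the stretch of the path in which the bonds change the electronic energy at B3LYP-D3(BJ)/def2-SVP in the gas phase is 55.6 kcal/mol above the minimum at the reactant end of the path, with C8-N7 at 1.91 Å (bond order 0.47). The climb to this point comes out as a barrier of 55.6 kcal/mol in electronic energy above the minimum at the reactant end of the path at B3LYP-D3(BJ)/def2-SVP in the gas phase. A second treatment on the same geometries gives a barrier of 56.0 kcal/mol in electronic energy above the minimum at the reactant end of the path at ωB97M-V/def2-TZVP//B3LYP-D3(BJ)/def2-SVP in the gas phase. On the height: the blind forecast of 40.0 kcal/mol for the barrier in electronic energy above the minimum at the reactant end of the path at B3LYP-D3(BJ)/def2-SVP in the gas phase came out 15.6 kcal/mol too low.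

Where does this summit stand among the bond changes? On its position: the blind forecast that the transition state would be late does not hold: judged by how far the bond changes have come, the transition state is central.

Beyond the summit the same distance and its bond order remain the quantities to read, now close to the product end. There, at 96% of the stretch of the path in which the bonds change the electronic energy at B3LYP-D3(BJ)/def2-SVP in the gas phase is 48.2 kcal/mol above the minimum at the reactant end of the path, with C8-N7 at 1.59 Å (bond order 0.81).

What remains is the form of the profile as a whole: the blind forecast that the path would run in one stage holds: the path has a single stage.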